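Read as drawn, the step `Cl/[CH:1]=[CH:3]/[CH+][C:4](c1ccccc1)=[CH2:2]>>Cl[C@H:1]1[CH2:2][C+:4](c2ccccc2)C=[CH:3]1` places a chlorine atom on C1 and a phenyl group on C4. As drawn, from left to right, this step is a 4 pi electrocyclic ring closure of a pentadienyl cation.

The open chain of the reactant runs through five carbons in the sequence C1, C3, an unlabelled carbon, C4, C2. Each end of this chain is part of a double bond: C1 bears the chlorine and one hydrogen and is double-bonded to C3, and C2 is a methylene end double-bonded to C4. C3 bears one hydrogen. The unlabelled carbon between C3 and C4 bears one hydrogen and the formal positive charge, and it stands between the two double bonds. The phenyl group on C4 is therefore attached to a direct neighbour of the charged carbon, while C1 lies two bonds from that carbon. The two ends of the chain, C1 and C2, are the atoms that must join. C2-C1 forms as the one new single bond of the step, and it closes the chain on itself. C3-C1 drops to a single bond, and C2-C4 drops to a single bond. The product, `Cl[C@@H:1]1[CH:3]=C[C+:4](c2ccccc2)[CH2:2]1`, has a new ring of five carbons: C1 bears the chlorine, one hydrogen and the new bond to C2, and it is a stereocentre with the configuration as drawn; C2 is a ring methylene; C4 bears the phenyl group and the formal positive charge; the one double bond of the ring lies between C3 and the unlabelled carbon.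

Both barriers are electronic energies in the gas phase, counted from the reactant at its lowest located minimum, on geometries from B3LYP-D3(BJ)/def2-SVP. 9.0 kcal/mol at B3LYP/def2-SVP, 7.7 kcal/mol at B3LYP-D3(BJ)/def2-SVP: this step's barrier moves by -1.3 kcal/mol between the two. In its class, 188 steps computed alike, the same change comes to -1.3 kcal/mol in the median and to between -2.4 kcal/mol and -0.2 kcal/mol in eight of ten: this step lies inside that span. A next step of this class computed alike: its barrier at B3LYP/def2-SVP plus the class's median, give or take 1.1 kcal/mol, is what to expect at B3LYP-D3(BJ)/def2-SVP: it held in eight of ten or more of these steps. For this step too the sum came within the allowance: 7.7 kcal/mol, 0.0 kcal/mol from its barrier at B3LYP-D3(BJ)/def2-SVP; with nothing added the two barriers lie 1.3 kcal/mol apart; this step is itself among the 188 steps counted.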